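`F[Si:4](F)(F)[CH2:1]/[CH:7]=[CH:2]/c1cccnc1>>F[Si:4](F)(F)[C@@H:2](c1cccnc1)[CH:7]=[CH2:1]`

`C[Si](C)(C)O/[CH:2]=[CH:7]/[CH2:1][Si:4](F)(F)F>>C[Si](C)(C)O[C@@H:2]([CH:7]=[CH2:1])[Si:4](F)(F)F`

The two reactions shown share their class: either one, taken from left to right as drawn, is a 1,3-silyl shift of an allylsilane.

Both reactions share a three-carbon chain, C1, C7 and C2, and a silicon atom, Si4, that carries three fluorine atoms. On the left-hand side of each, Si4 is bonded to the methylene carbon C1, a single bond joins C1 to C7, and a double bond joins C7 to C2. On the right-hand side of each, Si4 is bonded to C2, and C2 bears a vinyl group made up of C7 and the methylene end C1. The Si4-C2 bond is new on the right-hand side, and the Si4-C1 bond is lost. C1-C7 rises to a double bond, and C7-C2 drops to a single bond. The one group that is changed stands on C2. In the 3-pyridyl member it is the 3-pyridyl group, bonded to C2 through a ring carbon. In the trimethylsiloxy member it is the trimethylsiloxy group, bonded to C2 through its oxygen atom. On the left-hand side this group sits on the alkene carbon C2, with C7 and C1 between that carbon and Si4. On the right-hand side it shares C2 with Si4.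

For both members the reaction energy is taken between the reactant and the product, each at its lowest located minimum, right-hand side less left-hand side; a difference of 1.0 kcal/mol or less is too close to call; above that, the lower reaction energy is the more negative or less positive one; what is compared throughout is the electronic reaction energy at B3LYP-D3(BJ)/def2-SVP; structures are not part of the comparison: reactants and products are the gas-phase ones in both media. The 3-pyridyl member's reaction energy in the gas phase amounts to 6.0 kcal/mol, the trimethylsiloxy member's to 9.1 kcal/mol; the 3-pyridyl member's reaction energy is the lower of the two, by 3.1 kcal/mol. The reaction energies in a conductor-like polarizable continuum model of toluene are 6.5 kcal/mol (the 3-pyridyl member) and 9.3 kcal/mol (the trimethylsiloxy member); the 3-pyridyl member's reaction energy is the lower of the two, by 2.8 kcal/mol. Subtracting the 3-pyridyl member's reaction energy from the trimethylsiloxy member's gives the energy of a formal exchange: the trimethylsiloxy member's reaction forwards, the 3-pyridyl member's backwards. The step from the gas phase to the conductor-like model of toluene changes the reaction energy of the 3-pyridyl member by +0.5 kcal/mol and that of the trimethylsiloxy member by +0.2 kcal/mol; the difference reads +3.1 kcal/mol in the gas phase and +2.8 kcal/mol in the conductor-like model of toluene and so changes by 0.3 kcal/mol. For 241 pairs from 183 reactions of the class, the median sizes are 0.1 kcal/mol for the shift of a reaction energy and 0.1 kcal/mol for the change of a difference; in eight pairs out of ten the change stays at 0.3 kcal/mol or less; a lower member can be named in the gas phase in 133 pairs: in the conductor-like model of toluene the same member is lower in 127, the other in none, and the call is too close in 6; that count includes this pair. On a further pair from this class, take the difference as it stands in the gas phase and use that value in the conductor-like model of toluene: eight pairs out of ten stay within 0.3 kcal/mol; in 127 of the 133 ranked pairs the lower member stays the same; for a single reaction energy the median shift, 0.1 kcal/mol, is not above the 0.1 kcal/mol by which a difference changes; what is measured is the change of medium, not the error of the continuum model. In this pair the difference changes by 0.3 kcal/mol, within the rule's 0.3 kcal/mol; and the 3-pyridyl member keeps the lower reaction energy from the gas phase to the conductor-like model of toluene.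

How often such an estimate holds was counted on some computed cases of the class; for further cases it may hold less often.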